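A: The forecaster had the drawn structures, the list of bonds that change, and the question. It had no energy and no geometry. The reactant is `[CH3:8]n1[cH:5][cH:6][cH:7][c:4]1O`, a five-membered ring whose nitrogen carries a methyl group, C8, with a hydroxyl group on the ring carbon C4.

B: And the product?

A: The product is `[CH2-:8][N+]1=[C:4](O)[CH:7]=[CH:6][CH2:5]1`. One hydrogen, H8, has left the methyl carbon and now sits on the ring carbon C5. C8-H8 breaks and C5-H8 forms. As drawn, the nitrogen bears a formal positive charge and C8 a formal negative one.

B: C8 and C5 are both bonded to the nitrogen and have no bond to each other. So the reacting atoms close a ring of four: C8, the nitrogen, C5 and H8.

A: That is where the forecast began. The forecaster reasoned that H8 would have to bridge two carbons across the nitrogen. It expected both partial bonds to be bent away from their preferred directions. The forecaster judged that this geometry alone should make the barrier high.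

B: What did it make of the product?

A: The forecaster argued that the ring would give up its cyclic stabilisation once C5 became saturated. It thought the negative charge on C8 would get only weak help from the neighbouring positive nitrogen. The product was therefore expected to lie high above the reactant, and the forecaster concluded that the transition state should look like the product.

B: And the two distances?

A: It expected H8 to be close to equidistant between the two carbons. The bias should be toward C5, and the breaking bond would be only somewhat longer than the forming one.

B: Then the geometry of the saddle point. Where does H8 sit?

A: H8 starts from a C8-H8 distance of 1.10 Å at the reactant end of the path. The calculation gives lengths of 1.30 Å for C5-H8 and 1.70 Å for C8-H8 at the transition state.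

B: How far have the two bonds changed by then?

A: For that, bond orders are Wiberg bond orders in the IAO basis and charges are IAO charges, at B3LYP-D3(BJ)/def2-SVP. By this count C5-H8 has covered 62% of the way to its product bond order at the transition state, and C8-H8 has covered 65% of the way to its product bond order. The calculation also gives a synchronicity of 0.98 at the transition state, and the path runs in one stage.

B: Does C8 already carry charge at that point?

A: The calculation gives a charge of -0.28 e on C8 at the reactant end of the path and a charge of -0.48 e on C8 at the transition state.

B: Now the energies. What is the convention?

A: Throughout, energies are given in electronic energy at ωB97M-V/def2-TZVP//B3LYP-D3(BJ)/def2-SVP in the gas phase, unless something else is named, and a barrier is counted from the minimum at the reactant end of the path. The calculation gives a reaction energy of 51.2 kcal/mol in electronic energy between the minima at the two ends of the path at ωB97M-V/def2-TZVP//B3LYP-D3(BJ)/def2-SVP in the gas phase.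

B: And the climb to the saddle point?

A: The calculation gives a barrier of 93.8 kcal/mol in electronic energy above the minimum at the reactant end of the path at ωB97M-V/def2-TZVP//B3LYP-D3(BJ)/def2-SVP in the gas phase.

B: Take the guesses one at a time. The barrier.

A: On the barrier, the blind forecast of 84.0 kcal/mol for the barrier in electronic energy above the minimum at the reactant end of the path at ωB97M-V/def2-TZVP//B3LYP-D3(BJ)/def2-SVP in the gas phase came out 9.8 kcal/mol too low.

B: The position of the transition state.

A: On that point, the blind forecast that the transition state would be late holds: this is a late transition state.

B: The forming bond.

A: For the new bond to C5, the blind forecast of 1.32 Å for C5-H8 at the transition state came out 0.02 Å too long, which counts as a hit.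

B: And the bond to the methyl carbon?

A: There the forecast of 1.42 Å for C8-H8 came out 0.28 Å too short.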